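Let us put on the board what the forecaster could see: the two drawn molecules, the product, the list of bonds that change, and the method and medium. It saw no energy, no length and no bond order. The reaction as drawn is `COC(=O)[C:6]1=[CH:7][CH:8]=[CH:1]C1.C=C[CH:2]=[O:3]>>C=C[C@@H:2]1[C@:6]2(C(=O)OC)C[C@@H:1]([CH:8]=[CH:7]2)[O:3]1`. To fix names, partner A is `COC(=O)[C:6]1=[CH:7][CH:8]=[CH:1]C1`, which bears C1, C6, C7 and C8, and partner B is `C=C[CH:2]=[O:3]`, which bears C2 and O3. Reading the drawing, C6 carries the ester group and sits at one end of the four-carbon run C6, C7, C8, C1 inside a five-membered ring. C2 carries the vinyl group and is double-bonded to O3. C6-C2 forms and C1-O3 forms. C6-C7 drops to a single bond, and C8-C1 drops to a single bond as well. C7-C8 rises to a double bond, and C2-O3 drops to a single bond. The outcome is a bridged bicyclic ether, with C6 bearing four carbon neighbours.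

Now the reasoning from the structures alone. The forecaster reasoned that a carbonyl group would be a reluctant two-atom component next to an alkene. It thought that the oxygen would be slow to bond to a carbon with hardly any positive charge on it. The forecaster argued that the ester group on C6 would pull electron density out of the four-carbon unit, and that building a fully substituted carbon there would cost extra. The forecaster judged that conjugation with the vinyl group would take some reactivity from the carbonyl group. All of that should push the barrier up. For the geometry, the forecaster pictured C6 attacking the carbonyl carbon C2, so the carbon-carbon contact should be the tight one, and the carbon-oxygen contact was expected to stay long. One advanced bond and one trailing bond would average, in the forecaster's view, to a central saddle point.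

We turn to the optimised saddle point, where the reacting atoms form a ring of six atoms in the exo arrangement, with the ester carbonyl group s-cis to the reacting double bond beside it, and the path has a single stage. We take the carbon-carbon contact, and the calculation finds C6-C2 measuring 2.16 Å at the transition state. For that distance, the forecast of 2.05 Å for C6-C2 came out 0.11 Å too short, which counts as a hit. Across the ring, the optimised structure has C1-O3 measuring 1.82 Å. The forecast of 2.45 Å for C1-O3 came out 0.63 Å too long.

How far have the bonds come? A word on definitions: bond orders are Wiberg bond orders in the IAO basis and charges are IAO charges, at B3LYP-D3(BJ)/def2-SVP. In the computed structure C6-C2 has made 44% of its change in bond order at the transition state, and C1-O3 has made 55% of its change in bond order. Within the carbon framework we find C7-C8 with a bond order of 1.55, beside C6-C7 with a bond order of 1.27 and C8-C1 with a bond order of 1.27. Over the pair, on average the two forming bonds stand at 49% of their change in bond order. As to where the saddle point lies along the way, the blind forecast that the transition state would be central holds: this is a central transition state.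

That leaves the height. The convention for the energies: what follows is electronic energy at ωB97M-V/def2-TZVP on geometries from B3LYP-D3(BJ)/def2-SVP in the gas phase wherever nothing else is named, with each barrier counted from the separated molecules. On the geometry's own method the climb comes out as an 18.1 kcal/mol barrier in electronic energy above the separated molecules at B3LYP-D3(BJ)/def2-SVP in the gas phase. Splitting that up by fragments, the electronic distortion energy of partner A at B3LYP-D3(BJ)/def2-SVP in the gas phase, 26.5 kcal/mol, is larger than that of partner B, 11.9 kcal/mol. Set against these costs is an electronic interaction energy of -20.2 kcal/mol between the two distorted partners at the transition state at B3LYP-D3(BJ)/def2-SVP in the gas phase. The product side closes with a reaction energy in electronic energy between the separate, relaxed molecules of the two sides at ωB97M-V/def2-TZVP//B3LYP-D3(BJ)/def2-SVP in the gas phase that comes to -6.0 kcal/mol. With the refined energies the calculation arrives at a 21.8 kcal/mol barrier in electronic energy above the separated molecules at ωB97M-V/def2-TZVP//B3LYP-D3(BJ)/def2-SVP in the gas phase. Here the blind forecast of 25.0 kcal/mol for the barrier in electronic energy above the separated molecules at ωB97M-V/def2-TZVP//B3LYP-D3(BJ)/def2-SVP in the gas phase came out 3.2 kcal/mol too high.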